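`C[C:5]#[N+:7][CH2-:8].C[C:2]#[C:1]c1ccccc1Cl`

A methyl group on C5 and a bare methylene end at C8 mark one partner, and a methyl group on C2 and an ortho-chlorophenyl ring on C1 mark the other, in `C[C:5]#[N+:7][CH2-:8].C[C:2]#[C:1]c1ccccc1Cl>>C[C:5]1=[N:7][CH2:8][C:2](C)=[C:1]1c1ccccc1Cl`. As drawn, from left to right, this step is a 1,3-dipolar cycloaddition of a nitrile ylide to an alkyne. The ylide `[CH2-:8][N+:7]#[C:5]C` is a chain of three reacting atoms: C5 is triple-bonded to N7, and N7 is singly bonded to C8. As drawn, N7 carries the positive formal charge and C8 the negative one. The alkyne `C[C:2]#[C:1]c1ccccc1Cl` is an internal one, with C1 and C2 joined by a triple bond and neither carbon bearing a hydrogen. Its aryl-bearing carbon C1 meets C5, and the new bond C5-C1 forms; its methyl-bearing carbon C2 meets C8, and the new bond C8-C2 forms. These two bonds close the five-membered ring of `C[C:5]1=[N:7][CH2:8][C:2](C)=[C:1]1c1ccccc1Cl`, made of four carbons and one nitrogen and free of formal charges. In that ring C1 and C2 share a double bond, C5 bears a double bond to N7, and C8 is a methylene between N7 and C2. Electronic energies in the gas phase, barriers from the separated molecules; both levels on geometries from B3LYP-D3(BJ)/def2-SVP. 3.9 kcal/mol at B3LYP-D3(BJ)/def2-SVP, 7.4 kcal/mol at ωB97M-V/def2-TZVP: this step's barrier moves by +3.5 kcal/mol between the two. In its class, 143 steps computed alike, the same change comes to +2.8 kcal/mol in the median and to between +2.2 kcal/mol and +3.5 kcal/mol in eight of ten: this step lies at the upper edge of that span. What to allow for on a next step of this class computed alike: 0.7 kcal/mol around the barrier at B3LYP-D3(BJ)/def2-SVP with the class's median added, as in eight of ten or more of these steps. Left as it stands, this step's 3.9 kcal/mol at B3LYP-D3(BJ)/def2-SVP lies 3.5 kcal/mol from its barrier at ωB97M-V/def2-TZVP; the class's median added gives a sum of 6.7 kcal/mol, 0.7 kcal/mol away: within the allowance. This step belongs to the 143 steps counted.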